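A: Read the ether as drawn, `C[C:4](=[CH2:9])[CH2:10][O:11][c:1]1[cH:7][cH:3][cH:5][cH:13][cH:6]1`. O11 sits on ring carbon C1 and on the methylene C10. C10 is joined to C4, which bears a methyl group and the terminal methylene C9. C7 is the ring carbon next to C1 and carries one hydrogen.

B: Which bonds must change to reach `C[C:4]([CH2:9][C@@H:7]1[C:1](=[O:11])[CH:6]=[CH:13][CH:5]=[CH:3]1)=[CH2:10]`?

A: C7-C9 forms and O11-C10 breaks. C1-O11 rises to a double bond, C10-C4 rises to a double bond, and C4-C9 drops to a single bond. The reacting atoms O11, C1, C7, C9, C4 and C10 close a ring of six atoms at the transition state, and its shape is a chair.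

B: And the product ring?

A: C7 becomes a carbon with four single bonds, holding the new side chain. C1 becomes a carbonyl carbon. The benzene ring of the ether is gone, and two ring double bonds remain.

B: What would one expect for the height of the climb, from the structures alone?

A: The forecaster reasoned that the phenyl ring should be a poor partner, since it would have to give up its cyclic delocalisation at the saddle point. It expected this to keep the barrier high. The forecaster thought the methyl group on C4 would do little to the reorganisation itself. It expected the methyl group to ease the climb slightly by weak donation.

B: And for the reaction energy?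

A: The forecaster argued that the loss of the benzene ring would be paid for by the new carbonyl double bond and the new carbon-carbon single bond. It expected the dienone to lie somewhat below the ether.

B: Fix the convention, then.

A: For everything that comes now, the level is ωB97M-V/def2-TZVP//B3LYP-D3(BJ)/def2-SVP in the gas phase and the energies are given in electronic energy, unless something else is named; a barrier is counted from the reactant at its lowest located minimum. The calculation gives a 41.5 kcal/mol barrier in electronic energy above the reactant at its lowest located minimum at ωB97M-V/def2-TZVP//B3LYP-D3(BJ)/def2-SVP in the gas phase.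

B: How does that stand against the guess?

A: On the height, the blind forecast of 32.0 kcal/mol for the barrier in electronic energy above the reactant at its lowest located minimum at ωB97M-V/def2-TZVP//B3LYP-D3(BJ)/def2-SVP in the gas phase came out 9.5 kcal/mol too low.

B: The product side?

A: The calculation gives a reaction energy of 10.0 kcal/mol in electronic energy between the separate, relaxed molecules of the two sides at ωB97M-V/def2-TZVP//B3LYP-D3(BJ)/def2-SVP in the gas phase. On that quantity, the blind forecast of -4.0 kcal/mol for the reaction energy in electronic energy between the separate, relaxed molecules of the two sides at ωB97M-V/def2-TZVP//B3LYP-D3(BJ)/def2-SVP in the gas phase came out 14.0 kcal/mol too low.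

B: Is there another starting point for the count?

A: The path's own end is one, and from it the calculation gives a 41.5 kcal/mol barrier in electronic energy above the minimum at the reactant end of the path at ωB97M-V/def2-TZVP//B3LYP-D3(BJ)/def2-SVP in the gas phase.

B: Now the same geometry at other levels.

A: According to the calculation, on this one geometry the barrier in electronic energy above the reactant at its lowest located minimum in the gas phase comes to 35.8 kcal/mol at B3LYP-D3(BJ)/def2-SVP, 42.8 kcal/mol at M06-2X/def2-TZVP, 38.9 kcal/mol at PBE0-D3(BJ)/def2-SVP, 41.5 kcal/mol at ωB97X-D/def2-TZVP and 41.5 kcal/mol at ωB97M-V/def2-TZVP. Against the geometry's own level, going from B3LYP-D3(BJ)/def2-SVP to PBE0-D3(BJ)/def2-SVP//B3LYP-D3(BJ)/def2-SVP, in electronic energy in the gas phase, raises the barrier by 3.2 kcal/mol. Next, going from B3LYP-D3(BJ)/def2-SVP to ωB97X-D/def2-TZVP//B3LYP-D3(BJ)/def2-SVP, in electronic energy in the gas phase, raises the barrier by 5.7 kcal/mol, and going from B3LYP-D3(BJ)/def2-SVP to M06-2X/def2-TZVP//B3LYP-D3(BJ)/def2-SVP, in electronic energy in the gas phase, raises the barrier by 7.0 kcal/mol.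

B: And a surrounding medium?

A: In the calculation, going from the gas phase to a conductor-like polarizable continuum model of acetonitrile at B3LYP-D3(BJ)/def2-SVP, in electronic energy, lowers the barrier by 2.0 kcal/mol.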